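In `[H]/N=[C:7]1/C[CH:2]1[O:4][C:5](=O)O>>[H]/N=[C:7](/C[CH:2]=[O:4])[C:5](=O)O`, the reactant is a three-membered carbon ring with an imine group on one ring carbon and the ester oxygen of a carbonic acid monoester on the next. The steps of one class all share one pattern of changing bonds between the same elements; in this step a carbon-carbon bond forms, a carbon-carbon bond breaks, a carbon-oxygen bond breaks and a carbon-oxygen single bond becomes a double bond; the members are steps that start from one molecule, taken from two public data sets and computed anew. Of a structure only the changing bonds, and which of them have an atom in common, decide on membership; 10 non-hydrogen atoms is the largest member's size. C7 is the ring carbon double-bonded to the imine nitrogen, which bears one hydrogen. C2 is the adjacent ring carbon, with one hydrogen and O4 on it, and a methylene carbon completes the ring between them. O4 links C2 to C5, and C5 bears a carbonyl oxygen and a hydroxyl group. C5 and C7 are unbonded in the reactant, three bonds apart along the path through O4 and C2. The C5-O4 bond breaks and the C5-C7 bond forms. The C7-C2 bond breaks and the three-membered ring is lost, and the C2-O4 bond rises to a double bond. At the saddle point C2, O4, C5 and C7 form a ring of four atoms. The product is an open chain, whose new carbon-carbon bond places a carboxylic acid group on C7, beside the imine group and the methylene carbon. C2 is now an aldehyde carbon with O4 as its carbonyl oxygen. One level throughout, B3LYP-D3(BJ)/def2-SVP, geometries and harmonic frequencies included; 298.15 K, an ideal gas at 1 atm; in this class one molecule passes through the saddle point; each barrier is taken from the minimum at the reactant end of the path. From electronic to Gibbs free energy a barrier adds three changes: zero-point energy, thermal enthalpy, and entropy times minus the temperature. -2.9 kcal/mol: that is the correction of this step, whose barrier is 71.2 kcal/mol in electronic energy and 68.3 kcal/mol in free energy. 101 steps counted for the class: a median correction of -2.6 kcal/mol, four in five between -4.7 kcal/mol and -1.3 kcal/mol; this step's correction lies inside that range. With 2.6 kcal/mol taken off, the electronic barrier met the barrier in free energy within 2.1 kcal/mol in at least four of five counted steps; the same serves for a further step of the class. For this step the median correction gives 68.6 kcal/mol, the computed barrier 68.3 kcal/mol: a gap of 0.3 kcal/mol, inside the margin.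

How often such an estimate holds was counted on some computed cases of the class; for further cases it may hold less often.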